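Bonds to track in `C[c:9]1[n:7][n:1](C(F)(F)F)[c:3](=O)[o:8]1>>C[C:9]#[N+:7][N-:1]C(F)(F)F.O=[C:3]=[O:8]`: C9-O8 and N1-C3 both break, and the drawing marks none that form. Read the left side slowly. The ring has five atoms: C9, N7, N1, C3 and O8. C9 carries the methyl group, N1 carries the trifluoromethyl group, and C3 carries the exocyclic oxygen. Cutting C9-O8 and N1-C3 splits the ring into two fragments. C3 leaves with O8 and the exocyclic oxygen, and those three atoms are the carbon dioxide on the right. C9, N7 and N1 remain as an open chain, drawn with a positive formal charge on N7 and a negative one on N1. In the drawing C3-O8 rises to a double bond, and C9-N7 appears as a triple bond on the right.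

The step drawn here, read from left to right, is a loss of carbon dioxide from a 1,3,4-oxadiazol-2(3H)-one to a nitrile imine.

The saddle point and the minima on both sides were optimised at B3LYP-D3(BJ)/def2-SVP, and every other level in these notes is a single point on those geometries. So, three questions to keep in front of me. How high is this saddle point above the ring compound? What barrier does each of the other levels assign to it? How far does each of those values sit from the value at the geometry's own level?

What follows is electronic energy at B3LYP-D3(BJ)/def2-SVP in the gas phase wherever nothing else is named, with each barrier counted from the reactant at its lowest located minimum. The level that found the geometry assigns the step a 50.2 kcal/mol barrier in electronic energy above the reactant at its lowest located minimum at B3LYP-D3(BJ)/def2-SVP in the gas phase. Keeping the same basis set, the next single point yields a 50.1 kcal/mol barrier in electronic energy above the reactant at its lowest located minimum at B3LYP/def2-SVP//B3LYP-D3(BJ)/def2-SVP in the gas phase. A swap of basis set brings a 50.9 kcal/mol barrier in electronic energy above the reactant at its lowest located minimum at B3LYP-D3(BJ)/6-31G(d)//B3LYP-D3(BJ)/def2-SVP in the gas phase. Another functional on that same basis set brings a 58.6 kcal/mol barrier in electronic energy above the reactant at its lowest located minimum at M06-2X/6-31G(d)//B3LYP-D3(BJ)/def2-SVP in the gas phase. The last single point keeps that functional, changes the basis set again, and yields a 54.6 kcal/mol barrier in electronic energy above the reactant at its lowest located minimum at M06-2X/def2-TZVP//B3LYP-D3(BJ)/def2-SVP in the gas phase.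

Now the energy between the two sides of the drawing, taken in the same order of levels. The calculation assigns the step a reaction energy in electronic energy between the separate, relaxed molecules of the two sides at B3LYP-D3(BJ)/def2-SVP in the gas phase that comes to 35.8 kcal/mol. Next in line is a reaction energy in electronic energy between the separate, relaxed molecules of the two sides at B3LYP/def2-SVP//B3LYP-D3(BJ)/def2-SVP in the gas phase that comes to 31.6 kcal/mol. The swap of basis set brings a reaction energy in electronic energy between the separate, relaxed molecules of the two sides at B3LYP-D3(BJ)/6-31G(d)//B3LYP-D3(BJ)/def2-SVP in the gas phase that comes to 37.6 kcal/mol. Then comes a reaction energy in electronic energy between the separate, relaxed molecules of the two sides at M06-2X/6-31G(d)//B3LYP-D3(BJ)/def2-SVP in the gas phase that comes to 43.4 kcal/mol. The last entry is a reaction energy in electronic energy between the separate, relaxed molecules of the two sides at M06-2X/def2-TZVP//B3LYP-D3(BJ)/def2-SVP in the gas phase that comes to 34.7 kcal/mol.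

Back to the saddle point, and to how far each single point sits from the geometry's own level. For the pair that shares a basis set, going from B3LYP-D3(BJ)/def2-SVP to B3LYP/def2-SVP//B3LYP-D3(BJ)/def2-SVP, in electronic energy in the gas phase, moves the barrier, counted from the reactant at its lowest located minimum, by 0.1 kcal/mol, which counts as about the same. For the swap of basis set, going from B3LYP-D3(BJ)/def2-SVP to B3LYP-D3(BJ)/6-31G(d)//B3LYP-D3(BJ)/def2-SVP, in electronic energy in the gas phase, moves the barrier, counted from the reactant at its lowest located minimum, by 0.7 kcal/mol, which counts as about the same. Then the other functional: going from B3LYP-D3(BJ)/def2-SVP to M06-2X/6-31G(d)//B3LYP-D3(BJ)/def2-SVP, in electronic energy in the gas phase, raises the barrier, counted from the reactant at its lowest located minimum, by 8.4 kcal/mol. And for the final single point, going from B3LYP-D3(BJ)/def2-SVP to M06-2X/def2-TZVP//B3LYP-D3(BJ)/def2-SVP, in electronic energy in the gas phase, raises the barrier, counted from the reactant at its lowest located minimum, by 4.4 kcal/mol.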